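What does this ketene do to this aldehyde, and how high is the barrier of that step?

Let us begin with the groups, reading them off the reaction as drawn, `c1ccc(O[C:4]([CH:8]=[C:9]=[O:7])=[O:1])cc1.COC(=O)[CH:10]=[O:5]>>COC(=O)[C@H:10]1[O:1][C:4](Oc2ccccc2)=[CH:8][C:9](=[O:7])[O:5]1`. In `c1ccc(O[C:4]([CH:8]=[C:9]=[O:7])=[O:1])cc1` the carbon C4 carries three things: the phenoxy group, the carbonyl oxygen O1 and C8. C8 bears one hydrogen and is doubly bonded to C9, and C9 is in turn doubly bonded to O7. Those three atoms are the ketene unit, and C8 links it to the ester carbonyl at C4. In `COC(=O)[CH:10]=[O:5]` the carbonyl carbon C10 bears one hydrogen and a methyl ester group, and its oxygen is O5.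

Now take the two partners side by side and look for the atoms that can meet. The ketene carbon C9 has two double bonds, one to C8 and one to O7. The aldehyde unit offers O5 and C10, and the ester carbonyl of the other partner offers O1. Pair O5 with C9 and O1 with C10, and a chain of atoms closes on itself.

The product `COC(=O)[C@H:10]1[O:1][C:4](Oc2ccccc2)=[CH:8][C:9](=[O:7])[O:5]1` shows the result. Its ring has six atoms, running C10, O1, C4, C8, C9, O5 and back to C10. The new bond O1-C10 closes one side of that ring, and the new bond C9-O5 closes the other. C10 keeps its hydrogen and its ester group and now sits between the two ring oxygens O1 and O5. C4 keeps the phenoxy group and carries a double bond to C8. C9 is a ring carbonyl carbon, with O7 outside the ring. Nothing leaves: every atom of both partners is found in the product.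

Energies are electronic, at B3LYP-D3(BJ)/def2-SVP; the barrier is counted from the complex of the two partners; each number in a solvent rests on single points at the gas-phase geometries and is set against the gas phase; 0.5 kcal/mol or less counts as about the same. The calculation finds a barrier of 6.9 kcal/mol in the gas phase for this step. With the conductor-like model, acetonitrile leaves the barrier unchanged to the tenth of a kcal/mol; toluene leaves it unchanged to the tenth of a kcal/mol: both count as about the same as in the gas phase. With SMD, acetonitrile lowers the barrier by 0.5 kcal/mol; toluene lowers it by 0.4 kcal/mol: both count as about the same as in the gas phase. For each solvent the two continuum models, the conductor-like one and SMD, give barriers within 0.5 kcal/mol of each other. The charges are IAO charges. The labelled atoms are O1, C4, C8, C9 and O7 of the ketene partner and C10 and O5 of the aldehyde: O1-C10 forms, C9-O5 forms, C4-C8 rises to a double bond, O1-C4 drops to a single bond, C8-C9 drops to a single bond and C10-O5 drops to a single bond, while O7 stays drawn as the carbonyl oxygen on C9. The labelled atoms bear about as much charge, whatever its sign, at the transition state as at the reactant end of the path. Of every 100 steps computed alike whose labelled atoms bear about as much charge, signs aside, at the transition state, acetonitrile in the conductor-like model lowers the barrier in 46, leaves it about the same in 36 and raises it in 18: this step is one of the 36 with about the same barrier; in SMD acetonitrile leaves this step's barrier about the same.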